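`C[C:2]1=[CH:7][CH:10]=[C:8](C2OCCO2)[CH2:1][S:4](=O)(=O)[CH2:3]1`

The starting ring has seven atoms. S4 carries two oxygens and stands between two methylene carbons, C1 and C3. C1 is bonded to C8, which bears a five-membered ring with two oxygens in it, and C3 is bonded to C2, which bears a methyl group. C7 and C10 complete the ring between C2 and C8, and each of them carries one hydrogen. The step as drawn is `C[C:2]1=[CH:7][CH:10]=[C:8](C2OCCO2)[CH2:1][S:4](=O)(=O)[CH2:3]1>>C[C:2](/[CH:7]=[CH:10]\[C:8](C1OCCO1)=[CH2:1])=[CH2:3].O=[S:4]=O`.

The step drawn here, read from left to right, is a cheletropic loss of sulfur dioxide from a 2,7-dihydrothiepine 1,1-dioxide to a hexa-1,3,5-triene whose middle double bond is cis along the chain.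

C1-S4 and C3-S4 break, and sulfur dioxide leaves. C1-C8, C10-C7 and C2-C3 each rise to a double bond, while C8-C10 and C7-C2 each drop to a single bond.

How high is the barrier to all this? And once one saddle point and one reactant are fixed, how far does that number move with the kind of energy, the method and the medium?

Barriers are counted from the reactant at its lowest located minimum; unless something else is named they are given in electronic energy, in the gas phase, at ωB97M-V/def2-TZVP//B3LYP-D3(BJ)/def2-SVP. On that basis the step faces a barrier of 37.7 kcal/mol in electronic energy above the reactant at its lowest located minimum at ωB97M-V/def2-TZVP//B3LYP-D3(BJ)/def2-SVP in the gas phase.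

Now go through the kinds of energy in turn. The first stop is a barrier of 35.0 kcal/mol in electronic energy with zero-point energy above the reactant at its lowest located minimum at ωB97M-V/def2-TZVP//B3LYP-D3(BJ)/def2-SVP in the gas phase. The next stop is a barrier of 35.5 kcal/mol in enthalpy above the reactant at its lowest located minimum at ωB97M-V/def2-TZVP//B3LYP-D3(BJ)/def2-SVP in the gas phase.

The free energy of activation is the difference in free energy between the saddle point and the reactant, the quantity that enters the rate of a step at a given temperature.

For this step the calculation has a barrier of 34.0 kcal/mol in free energy (harmonic, 1 atm) above the reactant at its lowest located minimum at ωB97M-V/def2-TZVP//B3LYP-D3(BJ)/def2-SVP in the gas phase. A change of standard state gives a barrier of 34.0 kcal/mol in free energy (harmonic, 1 M) above the reactant at its lowest located minimum at ωB97M-V/def2-TZVP//B3LYP-D3(BJ)/def2-SVP in the gas phase. The treatment of the low modes brings a barrier of 34.2 kcal/mol in free energy (low modes after Grimme, 1 atm) above the reactant at its lowest located minimum at ωB97M-V/def2-TZVP//B3LYP-D3(BJ)/def2-SVP in the gas phase. With both changes in place, the step shows a barrier of 34.2 kcal/mol in free energy (low modes after Grimme, 1 M) above the reactant at its lowest located minimum at ωB97M-V/def2-TZVP//B3LYP-D3(BJ)/def2-SVP in the gas phase.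

Now keep the structures as they are and change only the method. With the saddle point and the minima on both sides kept as optimised at B3LYP-D3(BJ)/def2-SVP, the barrier in electronic energy above the reactant at its lowest located minimum in the gas phase comes to 20.9 kcal/mol at B3LYP-D3(BJ)/def2-SVP, 32.9 kcal/mol at M06-2X/6-31G(d), 35.2 kcal/mol at M06-2X/def2-TZVP, 36.5 kcal/mol at ωB97X-D/def2-TZVP and 37.7 kcal/mol at ωB97M-V/def2-TZVP.

Each of the other methods can also be set against the one that made the geometries. From B3LYP-D3(BJ)/def2-SVP to M06-2X/6-31G(d)//B3LYP-D3(BJ)/def2-SVP the barrier, counted from the reactant at its lowest located minimum, rises by 12.0 kcal/mol; both barriers are in electronic energy in the gas phase. Likewise, from B3LYP-D3(BJ)/def2-SVP to M06-2X/def2-TZVP//B3LYP-D3(BJ)/def2-SVP the barrier, counted from the reactant at its lowest located minimum, rises by 14.3 kcal/mol; both barriers are in electronic energy in the gas phase. And from B3LYP-D3(BJ)/def2-SVP to ωB97X-D/def2-TZVP//B3LYP-D3(BJ)/def2-SVP the barrier, counted from the reactant at its lowest located minimum, rises by 15.6 kcal/mol; both barriers are in electronic energy in the gas phase.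

The medium comes last, with two continuum treatments for each of two solvents. At B3LYP-D3(BJ)/def2-SVP, in electronic energy, a conductor-like polarizable continuum model of toluene in place of the gas phase moves the barrier, counted from the reactant at its lowest located minimum, by 0.1 kcal/mol, which counts as about the same. Similarly, at B3LYP-D3(BJ)/def2-SVP, in electronic energy, the SMD (solvation model based on density) continuum model of toluene in place of the gas phase moves the barrier, counted from the reactant at its lowest located minimum, by 0.3 kcal/mol, which counts as about the same. For the other solvent, at B3LYP-D3(BJ)/def2-SVP, in electronic energy, a conductor-like polarizable continuum model of acetonitrile in place of the gas phase moves the barrier, counted from the reactant at its lowest located minimum, by 0.2 kcal/mol, which counts as about the same. And at B3LYP-D3(BJ)/def2-SVP, in electronic energy, the SMD (solvation model based on density) continuum model of acetonitrile in place of the gas phase moves the barrier, counted from the reactant at its lowest located minimum, by 0.4 kcal/mol, which counts as about the same.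

That leaves the far end of the path, with the triene and sulfur dioxide.

The path shows a 14.0 kcal/mol reaction energy in electronic energy between the minima at the two ends of the path at B3LYP-D3(BJ)/def2-SVP in the gas phase.

The step has a 23.4 kcal/mol reaction energy in electronic energy between the minima at the two ends of the path at ωB97M-V/def2-TZVP//B3LYP-D3(BJ)/def2-SVP in the gas phase.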